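What could the forecaster see, and what not? It saw the two drawn structures, the list of bonds that change, and the level and medium of the calculation. It saw no energy, no distance and no bond order. The reactant `Cn1[cH:4][n:5][n:8][c:7]1O` is a five-membered ring in which C4 and C7 both sit next to the methylated nitrogen; C7 also carries the hydroxyl group. In the product `CN1[CH:4]2[N:5]=[N:8][C:7]12O` C7-C4 forms, so a three-membered ring made of the methylated nitrogen, C4 and C7 is fused to a four-membered ring that holds N5 and N8. In the product drawing N8-N5 stands as a double bond.

From these drawings the forecaster reasoned that the delocalised ring would have to give up all of its stabilisation. It expected the fused small rings of the product to cost energy as well, and it thought that the hydroxyl and methyl groups could offset neither loss. The forecaster argued that orbital symmetry should disfavour a thermal closure of this kind, so it expected a very high barrier. The forecaster assumed a product lying high above the reactant, and it inferred that the transition state would look like that product. The new bond should then be a good way toward its final length at the saddle point, in the forecaster's view.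

What has to be known before any energy can be read? The convention: the level is ωB97M-V/def2-TZVP//B3LYP-D3(BJ)/def2-SVP in the gas phase and the energies are given in electronic energy, unless something else is named; a barrier is counted from the minimum at the reactant end of the path. How high is the climb? The optimised path shows a 107.0 kcal/mol barrier in electronic energy above the minimum at the reactant end of the path at ωB97M-V/def2-TZVP//B3LYP-D3(BJ)/def2-SVP in the gas phase. On the height of that climb, the blind forecast of 70.0 kcal/mol for the barrier in electronic energy above the minimum at the reactant end of the path at ωB97M-V/def2-TZVP//B3LYP-D3(BJ)/def2-SVP in the gas phase lies 37.0 kcal/mol under the calculated value. Where does the path end? The product side comes out with a reaction energy of 89.5 kcal/mol in electronic energy between the minima at the two ends of the path at ωB97M-V/def2-TZVP//B3LYP-D3(BJ)/def2-SVP in the gas phase. As for the course between the two ends, the path runs in one stage.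

How close are the two carbons at the top? The saddle point has a C7-C4 distance of 1.73 Å at the transition state. The forecast of 1.95 Å for C7-C4 is 0.22 Å longer than the calculated value. For reference, the closed ring shows a C7-C4 distance of 1.47 Å at the product end of the path.

A distance alone does not say how much bond there is, and for that a definition is needed: the bond orders are of Wiberg's kind, in the IAO basis and the charges are IAO charges, at B3LYP-D3(BJ)/def2-SVP. The new link carries a bond order of 0.50 for C7-C4 at the transition state. Around the ring stand a bond order of 0.95 for C7-N8, a bond order of 1.22 for C4-N5 and a bond order of 1.64 for N8-N5. Do the two carbons change in charge on the way? C7 goes from 0.37 e on C7 at the reactant end of the path to 0.50 e on C7 at the transition state. C4 goes from 0.02 e on C4 at the reactant end of the path to -0.18 e on C4 at the transition state. How much of the way has the new bond gone? By its bond order, C7-C4 has covered 51% of the way to its product bond order. Regarding the place of the saddle point on the path, the blind forecast that the transition state would be late does not hold: the saddle point is central.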